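Which bonds change, and how high is the barrier, when `C[S:1][O:5][CH2:9][C:2]#[C:8]c1cccc(C#N)c1` rearranges into `C=C=C(c1cccc(C#N)c1)[S@](C)=O`?

The answer starts with the groups on the reacting atoms. S1 carries a methyl group and is bonded to O5. O5 is bonded to C9, a methylene group, and C9 is attached to C2, one carbon of the alkyne. The other alkyne carbon, C8, carries an aryl ring with a cyano group. The drawn structures then fix the changes. The C8-S1 bond forms and the C9-O5 bond breaks. C2-C9 rises to a double bond, O5-S1 rises to a double bond, and the triple bond C8-C2 drops to a double bond. The product is an allene with a sulfoxide group on C8. At the transition state, S1, O5, C9, C2 and C8 form a ring of five atoms.

From these structures, the forecaster reasoned that the sulfur-oxygen double bond of the product would be strongly favoured over the single bond of the reactant. A step that runs downhill should have an early transition state. The forecaster argued that the carbon-oxygen bond would be the softer one and should change before C8-S1. The new bond to sulfur would have to wait for the alkyne to bend. The forecaster pictured one pericyclic motion with no intermediate, so the path should run in one stage. It reasoned that the aryl ring on C8 would lower the barrier somewhat. It judged that this rearrangement would be facile, and it expected a barrier to match.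

Now the calculation. Here, energies are given in electronic energy at B3LYP-D3(BJ)/def2-SVP in the gas phase, unless something else is named, and a barrier is counted from the minimum at the reactant end of the path. For the bonds, bond orders are Wiberg bond orders in the IAO basis.

The first question is where the highest point of the path falls. The transition state lies at 50% of the stretch of the path in which the bonds change. In the molecule at this point, the bonds to look at are the forming sulfur-carbon bond and the breaking carbon-oxygen bond. At 50% of the stretch of the path in which the bonds change the electronic energy at B3LYP-D3(BJ)/def2-SVP in the gas phase is 21.2 kcal/mol above the minimum at the reactant end of the path, with C8-S1 at 2.25 Å (bond order 0.44), C9-O5 at 1.85 Å (0.50).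

The climb to this point comes out as a 21.2 kcal/mol barrier in electronic energy above the minimum at the reactant end of the path at B3LYP-D3(BJ)/def2-SVP in the gas phase. Beside it stands a 21.4 kcal/mol barrier in electronic energy above the minimum at the reactant end of the path at ωB97M-V/def2-TZVP//B3LYP-D3(BJ)/def2-SVP in the gas phase. On the height, the blind forecast of 17.0 kcal/mol for the barrier in electronic energy above the minimum at the reactant end of the path at B3LYP-D3(BJ)/def2-SVP in the gas phase was 4.2 kcal/mol too low. The blind forecast that the transition state would be early does not hold: judged by how far the bond changes have come, the transition state is central.

At which point of the path does each of the two bonds reach the middle of its change? C8-S1 is half changed at 46% of the stretch of the path in which the bonds change, and C9-O5 is half changed at 51% of that stretch. The blind forecast that C9-O5 would change before C8-S1 along the path stays open: the calculation does not settle it.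

The remaining place to look at lies near the product end of the stretch. At 98% of the stretch of the path in which the bonds change the electronic energy at B3LYP-D3(BJ)/def2-SVP in the gas phase is 10.7 kcal/mol above the minimum at the reactant end of the path, with C8-S1 at 1.92 Å (bond order 0.72), C9-O5 at 2.80 Å (0.05). For the path as a whole, the blind forecast that the path would run in one stage holds: the path has a single stage.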